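`CC(C)O[C:6]1=[C:9](C)[CH2:3][S@:4](=O)[O:7][CH2:8]1`

Let us start with what is drawn on the board. We have a six-membered ring with an isopropoxy group on C6 and a methyl group on C9, and these two carbons share the ring double bond. C9 also carries the methylene carbon C3, which is bonded to the sulfur S4. C6 also carries the methylene carbon C8, which is bonded to the ring oxygen O7. S4 bears a second oxygen outside the ring and is joined to O7.

We write the step out in full: `CC(C)O[C:6]1=[C:9](C)[CH2:3][S@:4](=O)[O:7][CH2:8]1>>CC(C)O[C:6]([C:9](C)=[CH2:3])=[CH2:8].O=[S:4]=[O:7]`. The step drawn here, read from left to right, is a retro-hetero-Diels-Alder loss of sulfur dioxide from a sultine to a diene.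

So C3-S4 and C8-O7 break. C3-C9 and C6-C8 rise to double bonds, and C9-C6 drops to a single bond. O7-S4 rises to a double bond in the departing sulfur dioxide.

From these structures one would expect the isopropoxy lone pair to conjugate with the new diene. The methyl group should add some stabilization of its own. The forecaster reasoned that the sulfinyl sulfur would weaken C8-O7. To the forecaster, these effects should ease the forward direction. The forecaster reasoned that bare electronic energies would carry no benefit from one molecule becoming two. It expected sulfur dioxide plus the diene to lie above the ring, and it guessed an uphill reaction.

How high is the climb? Energies are given in electronic energy at ωB97M-V/def2-TZVP//B3LYP-D3(BJ)/def2-SVP in the gas phase and a barrier is counted from the reactant at its lowest located minimum, unless something else is named. At the saddle point the reacting atoms form a ring of six atoms, and the path is exo. For this saddle point the calculation finds a barrier of 26.0 kcal/mol in electronic energy above the reactant at its lowest located minimum at ωB97M-V/def2-TZVP//B3LYP-D3(BJ)/def2-SVP in the gas phase. The blind forecast of 24.0 kcal/mol for the barrier in electronic energy above the reactant at its lowest located minimum at ωB97M-V/def2-TZVP//B3LYP-D3(BJ)/def2-SVP in the gas phase turned out 2.0 kcal/mol too low, which counts as a hit.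

Now we change the kind of energy and keep everything else. Zero-point energy is the vibrational energy that a molecule retains even at absolute zero. With that term included we arrive at a barrier of 24.0 kcal/mol in electronic energy with zero-point energy above the reactant at its lowest located minimum at ωB97M-V/def2-TZVP//B3LYP-D3(BJ)/def2-SVP in the gas phase. Enthalpy brings us to a barrier of 24.2 kcal/mol in enthalpy above the reactant at its lowest located minimum at ωB97M-V/def2-TZVP//B3LYP-D3(BJ)/def2-SVP in the gas phase. Next on the board goes a barrier of 23.8 kcal/mol in free energy (harmonic, 1 atm) above the reactant at its lowest located minimum at ωB97M-V/def2-TZVP//B3LYP-D3(BJ)/def2-SVP in the gas phase. Treating the low modes separately, we write a barrier of 23.6 kcal/mol in free energy (low modes after Grimme, 1 atm) above the reactant at its lowest located minimum at ωB97M-V/def2-TZVP//B3LYP-D3(BJ)/def2-SVP in the gas phase. A change of standard state gives a barrier of 23.8 kcal/mol in free energy (harmonic, 1 M) above the reactant at its lowest located minimum at ωB97M-V/def2-TZVP//B3LYP-D3(BJ)/def2-SVP in the gas phase. With both changes in place we have a barrier of 23.6 kcal/mol in free energy (low modes after Grimme, 1 M) above the reactant at its lowest located minimum at ωB97M-V/def2-TZVP//B3LYP-D3(BJ)/def2-SVP in the gas phase.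

Next we keep the geometries and vary the functional and basis set. Side by side, the barrier in electronic energy above the reactant at its lowest located minimum in the gas phase, always with the saddle point and the minima on both sides as optimised at B3LYP-D3(BJ)/def2-SVP, comes to 20.4 kcal/mol at B3LYP-D3(BJ)/def2-SVP, 18.9 kcal/mol at B3LYP/6-31G(d), 26.3 kcal/mol at M06-2X/def2-TZVP, 24.8 kcal/mol at ωB97X-D/def2-TZVP and 26.0 kcal/mol at ωB97M-V/def2-TZVP. Against the geometry's own level, going from B3LYP-D3(BJ)/def2-SVP to B3LYP/6-31G(d)//B3LYP-D3(BJ)/def2-SVP, in electronic energy in the gas phase, lowers the barrier, counted from the reactant at its lowest located minimum, by 1.5 kcal/mol. Likewise, going from B3LYP-D3(BJ)/def2-SVP to ωB97X-D/def2-TZVP//B3LYP-D3(BJ)/def2-SVP, in electronic energy in the gas phase, raises the barrier, counted from the reactant at its lowest located minimum, by 4.4 kcal/mol. In the same way, going from B3LYP-D3(BJ)/def2-SVP to M06-2X/def2-TZVP//B3LYP-D3(BJ)/def2-SVP, in electronic energy in the gas phase, raises the barrier, counted from the reactant at its lowest located minimum, by 5.9 kcal/mol.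

We add the continuum media last. The barrier, counted from the reactant at its lowest located minimum, falls by 1.1 kcal/mol on the way from the gas phase into a conductor-like polarizable continuum model of acetonitrile, at B3LYP-D3(BJ)/def2-SVP, in electronic energy. The barrier, counted from the reactant at its lowest located minimum, moves by 0.5 kcal/mol on the way from the gas phase into a conductor-like polarizable continuum model of toluene, at B3LYP-D3(BJ)/def2-SVP, in electronic energy: the two values count as about the same. The barrier, counted from the reactant at its lowest located minimum, moves by 0.4 kcal/mol on the way from the gas phase into the SMD (solvation model based on density) continuum model of toluene, at B3LYP-D3(BJ)/def2-SVP, in electronic energy: the two values count as about the same.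

Where does the step lead? The path ends at a reaction energy of 3.2 kcal/mol in electronic energy between the minima at the two ends of the path at B3LYP-D3(BJ)/def2-SVP in the gas phase. The calculation also has a reaction energy of 0.7 kcal/mol in electronic energy between the minima at the two ends of the path at ωB97M-V/def2-TZVP//B3LYP-D3(BJ)/def2-SVP in the gas phase. Full separation brings a reaction energy of 6.0 kcal/mol in electronic energy between the separate, relaxed molecules of the two sides at ωB97M-V/def2-TZVP//B3LYP-D3(BJ)/def2-SVP in the gas phase. The blind forecast of 5.0 kcal/mol for the reaction energy in electronic energy between the separate, relaxed molecules of the two sides at ωB97M-V/def2-TZVP//B3LYP-D3(BJ)/def2-SVP in the gas phase turned out 1.0 kcal/mol too low, which counts as a hit.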